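In the reaction `C[C:5]([CH3:4])=[C:7](C)[CH-:3][N+:9]#[C:6]c1ccccc1>>C[C:5](=[CH2:4])/[C:7](C)=[CH:3]\[N:9]=[CH:6]\c1ccccc1`, C6 carries a phenyl group and is bonded to N9, C3 carries one hydrogen and lies between N9 and C7, C7 carries a methyl group, and C5 carries a methyl group beside C4, itself a methyl carbon. The step drawn here, read from left to right, is a [1,6] shift of hydrogen from a methyl group, cis to the dipole on the far carbon of the vinyl group, to the nitrile carbon of a C-vinyl nitrile ylide, giving a 2-azatriene. The H4-C4 bond breaks, H4 passes to C6, and the H4-C6 bond forms. C6 then carries the former H4, the phenyl group and N9. C4-C5 rises to a double bond, which makes C4 a methylene end on C5. C5-C7 drops to a single bond. C7-C3 rises to a double bond, and C5 and N9 stand cis across it. The reactant is drawn with a formal negative charge on C3, a formal positive charge on N9, and a nitrogen-carbon triple bond from N9 to C6. The product is drawn neutral, with a nitrogen-carbon double bond in that place, and C3 and the phenyl group stand trans across it. The structures are the gas-phase ones throughout, and a solvent model is laid on them in single-point calculations; one level serves throughout, B3LYP-D3(BJ)/def2-SVP, and the energies are electronic; every barrier is taken from the reactant at its lowest located minimum. This step has a barrier of 12.7 kcal/mol in a conductor-like polarizable continuum model of acetonitrile and one of 13.4 kcal/mol in the SMD (solvation model based on density) continuum model of acetonitrile: a change of +0.7 kcal/mol. In the class as counted, 166 steps, the shift of the barrier has +0.6 kcal/mol as its median and +0.5 kcal/mol to +0.8 kcal/mol as the span of eight in ten; this step, itself counted, lies within that span. When a further step of the class is taken up, add 0.6 kcal/mol to the value in the conductor-like model of acetonitrile, and the result estimates that step's barrier in the SMD model of acetonitrile, the margin being 0.2 kcal/mol, the span's greatest distance from the median; the margin tells how well the one model's barrier can stand in for the other's, nothing on either model's accuracy. On the present step 12.7 kcal/mol plus 0.6 kcal/mol comes out at 13.3 kcal/mol; the barrier computed in the SMD model of acetonitrile is 13.4 kcal/mol; the two lie 0.1 kcal/mol apart, inside the margin; with nothing added the gap would be 0.7 kcal/mol.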